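Bonds to make and bonds to break, by their atom labels: what does `FC(F)(F)[C:2]#[N+:1][O-:5].COC(=O)[C:3]#[C:8]C(F)(F)F>>COC(=O)[c:3]1[o:5][n:1][c:2](C(F)(F)F)[c:8]1C(F)(F)F` ask of C2, N1, O5, C3 and C8?

As drawn, from left to right, this step is a 1,3-dipolar cycloaddition of a nitrile oxide to an alkyne.

Which molecule brings which atoms? The nitrile oxide `[O-:5][N+:1]#[C:2]C(F)(F)F` brings the chain C2, N1, O5. C2 is joined to N1 by a triple bond and also bears a trifluoromethyl group. N1 carries the formal positive charge, and O5, bonded to N1 alone, carries the formal negative charge. The alkyne `COC(=O)[C:3]#[C:8]C(F)(F)F` brings C3 and C8, joined by a triple bond. C3 bears a methyl ester group through its carbonyl carbon, and C8 bears a trifluoromethyl group.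

Which bonds are new? Two bonds form. C2-C8 joins the carbon end of the nitrile oxide to the alkyne carbon with the trifluoromethyl group, and O5-C3 joins the oxygen end to the alkyne carbon with the ester group. No bond is drawn as breaking.

What becomes of the bonds already there? C2-N1 drops to a double bond and C8-C3 drops to a double bond, in the ring written with alternating bonds. N1-O5 stands as a single bond on both sides of the drawn equation.

What do the reacting atoms form at the saddle point? There, C2, N1, O5, C3 and C8 form a ring of five atoms.

What is new in the product? It is an isoxazole, a ring of five atoms closed by the two new bonds. C3 bears the ester group, C8 and C2 bear one trifluoromethyl group each, and N1 and O5 carry no formal charge.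

On geometries from B3LYP-D3(BJ)/def2-SVP throughout: electronic energies in the gas phase, with barriers from the separated molecules. At M06-2X/def2-TZVP this step's barrier is 13.7 kcal/mol, at ωB97M-V/def2-TZVP 11.0 kcal/mol: a move by -2.7 kcal/mol. In its class, 111 steps computed alike, the same change comes to -2.9 kcal/mol in the median and to between -3.8 kcal/mol and -1.5 kcal/mol in eight of ten: this step lies inside that span. What to allow for on a next step of this class computed alike: 1.4 kcal/mol around the barrier at M06-2X/def2-TZVP with the class's median added, as in eight of ten or more of these steps. For this step the sum is 10.8 kcal/mol and the barrier at ωB97M-V/def2-TZVP 11.0 kcal/mol: 0.2 kcal/mol apart, within the allowance; with nothing added the two barriers lie 2.7 kcal/mol apart; this step is itself among the 111 steps counted.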